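`C[C:6](O)=[O:8].O[CH:1]=[CH2:2]`

Two bonds have to be made: C6-C1 forms and O8-C2 forms. Two others pay for them: C1-C2 drops to a single bond, and C6-O8 drops to a single bond. Nothing is broken outright. The starting molecules are `C[C:6](O)=[O:8]` and `O[CH:1]=[CH2:2]`, and the product is `C[C:6]1(O)[O:8][CH2:2][CH:1]1O`. In the product C6 keeps its methyl group and its hydroxyl group, C1 keeps its hydroxyl group, and C2 is a methylene group bonded to O8. At the saddle point the reacting atoms C6, O8, C2 and C1 form a ring of four atoms.

What has to be known before any height is quoted? Where the geometries come from, and what the height is counted from. Here the level is B3LYP-D3(BJ)/def2-SVP in the gas phase and the energies are given in electronic energy, unless something else is named; a barrier is counted from the separated molecules. The saddle point and the minima on both sides were optimised there, and each of the other two levels is a single point on those structures.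

How does the number differ once another level is put on the same structures? Take the other levels one at a time. For the one, set against B3LYP-D3(BJ)/def2-SVP, M06-2X/def2-TZVP//B3LYP-D3(BJ)/def2-SVP raises the barrier, counted from the separated molecules, by 3.2 kcal/mol, both in electronic energy in the gas phase. For the other, set against B3LYP-D3(BJ)/def2-SVP, ωB97M-V/def2-TZVP//B3LYP-D3(BJ)/def2-SVP raises the barrier, counted from the separated molecules, by 2.2 kcal/mol, both in electronic energy in the gas phase.

And how high does the four-atom saddle point stand in each case? At the geometry's own level the calculation finds a 71.0 kcal/mol barrier in electronic energy above the separated molecules at B3LYP-D3(BJ)/def2-SVP in the gas phase. The single point that comes next yields a 74.1 kcal/mol barrier in electronic energy above the separated molecules at M06-2X/def2-TZVP//B3LYP-D3(BJ)/def2-SVP in the gas phase. The remaining single point has a 73.1 kcal/mol barrier in electronic energy above the separated molecules at ωB97M-V/def2-TZVP//B3LYP-D3(BJ)/def2-SVP in the gas phase.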